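`COc1ccc([C:6]2=[CH:9][O:4][C@@H:8]2C)cc1`

On C6 sits an aryl ring, a benzene ring that carries a methoxy group para to its point of attachment. On C8 sit a methyl group and one hydrogen, and C8 is the stereocentre of the molecule as drawn. C9 carries one hydrogen, and O4 carries no group at all. These four atoms are linked in a loop: C6 to C9, C9 to O4, O4 to C8, and C8 back to C6. With its labels, the reactant is `COc1ccc([C:6]2=[CH:9][O:4][C@@H:8]2C)cc1`. The molecule `COc1ccc(C2=CO[C@@H]2C)cc1` holds a ring of four atoms, three carbons and one oxygen, with one double bond in it, and the aryl ring hangs on that ring.

The whole change is `COc1ccc([C:6]2=[CH:9][O:4][C@@H:8]2C)cc1>>COc1ccc(/[C:6]([CH:9]=[O:4])=[CH:8]/C)cc1`. O4-C8 breaks, and the ring opens there. O4-C9 rises to a double bond. C6-C8 rises to a double bond, and C9-C6 drops to a single bond. No atom is lost or gained, so the product is an isomer of the reactant.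

In the product `C/[CH:8]=[C:6](\[CH:9]=[O:4])c1ccc(OC)cc1` the aryl group is still on C6, which also bears the aldehyde group made up of C9, its hydrogen and O4. The methyl group and the hydrogen are still on C8, the other end of the alkene. C8 is a stereocentre no longer; the double bond is drawn with the methyl group and the aldehyde group on the same side. The methoxy group stays where it was, and no bond of the aryl ring changes.

30 reactions that we have computed ourselves make up a card of this reaction's class: each, as drawn, a four-electron ring opening of a 2H-oxete, each with a path that joins its two ends; all of them are computed here along the path that forms the new stereogenic double bond in the (Z) form, and have an aryl or hetaryl group as their varied group. Energies are electronic energies at ωB97M-V/def2-TZVP//B3LYP-D3(BJ)/def2-SVP in the gas phase; a barrier counts from the minimum at the reactant end of the path. The card's barriers have a median of 29.4 kcal/mol; eight of ten lie between 26.4 kcal/mol and 31.3 kcal/mol. Tried on its own members, each left out in turn, the median of the others misses the calculated barrier by 1.8 kcal/mol on the mean; 53% of these estimates lie within two kcal/mol. Left out in its turn, this reaction is given 29.3 kcal/mol. The barrier from the calculation itself is 31.8 kcal/mol. Among the card's barriers this one lies over the upper end of the span that holds eight of ten. The estimate came out 2.5 kcal/mol too low, a miss larger than the card's mean error of 1.8 kcal/mol. At the saddle point, for O4-C8 the card's middle eight tenths run from 2.04 Å to 2.08 Å, the card's estimate is 2.06 Å, the calculated length 2.04 Å. Judged by how far the bond changes have come, the transition state is central.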